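How does `O=[N+]([O-])C(F)(F)F` add across the double bond of `C=COC` to give the ring compound `CO[C@H]1CON(C(F)(F)F)O1`, and what does the path of this step look like?

At the reactant end of the path the structures are those drawn. In `FC(F)(F)[N+:7](=[O:2])[O-:6]` the nitrogen N7 carries the trifluoromethyl group and two oxygens. O2 is drawn with a double bond to N7, and O6 is drawn with a single bond to N7 and a negative formal charge, while N7 has a positive formal charge. The three atoms O2, N7 and O6 make a chain with an oxygen at each end. In `CO[CH:5]=[CH2:9]` the double bond joins C5, which carries the methoxy group, to C9, the methylene end.

The product `CO[C@@H:5]1[O:6][N:7](C(F)(F)F)[O:2][CH2:9]1` holds a ring of five atoms, in the sequence C5, O6, N7, O2, C9 and back to C5. Each end of the oxygen chain is now bonded to one of the two carbons: O2 to C9, and O6 to C5, the carbon with the methoxy group. Two bonds form, O2-C9 and O6-C5. O2-N7 drops to a single bond, and C9-C5 drops to a single bond. In the product N7 and O6 carry no formal charge. The trifluoromethyl group stands on N7 on both sides of the arrow, and the methoxy group stands on C5 on both sides.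

The drawings say which atoms must meet, and they leave three things open. How high is the barrier? Where on the path does the transition state lie? And do the two new bonds form together or one after the other?

Answering these takes energies and bond orders. What follows is electronic energy at B3LYP-D3(BJ)/def2-SVP in the gas phase wherever nothing else is named, with each barrier counted from the complex of the two partners. Charges are IAO charges and bond orders are Wiberg bond orders in the IAO basis.

The atoms to watch along the path are the two pairs that are bonded in the product, O2 with C9 and O6 with C5. Here is where they stand near the start of the stretch. 3% into the stretch of the path in which the bonds change, the electronic energy at B3LYP-D3(BJ)/def2-SVP in the gas phase stands at 6.9 kcal/mol above the complex of the two partners; O2-C9 is 2.53 Å long (bond order 0.06), O6-C5 is 2.57 Å long (0.05).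

The next place to look at is the highest point of the energy along the path, the saddle point of this step. The transition state comes at 52% of the stretch of the path in which the bonds change, and judged by how far the bond changes have come, the transition state is central. For the height of this saddle point the calculation finds a barrier in electronic energy above the complex of the two partners at B3LYP-D3(BJ)/def2-SVP in the gas phase that comes to 18.5 kcal/mol. Beside it stands a barrier in electronic energy above the complex of the two partners at ωB97M-V/def2-TZVP//B3LYP-D3(BJ)/def2-SVP in the gas phase that comes to 23.3 kcal/mol.

The question of sequence comes next, and it concerns the two new carbon-oxygen bonds of the ring. Along the path the bonds change in one stage. O2-C9 is half changed at 52% of the stretch of the path in which the bonds change, and O6-C5 is half changed at 62% of that stretch.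

The last place to look at lies near the product end of the stretch, with the same two pairs of atoms in view. 96% into the stretch of the path in which the bonds change, the electronic energy at B3LYP-D3(BJ)/def2-SVP in the gas phase stands at 7.8 kcal/mol below the complex of the two partners; O2-C9 is 1.47 Å long (bond order 0.92), O6-C5 is 1.62 Å long (0.78).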